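Question: what does the step `[H]/[N:3]=[CH:8]/[C:6]1(C)C(C)(C)N=[CH:4]1>>CC1(C)N=[CH:4][NH:3][CH:8]=[C:6]1C` do to its bonds, where does its barrier stand among the steps of its class, and what is to be allowed for on a next step of that class?

By its class are meant the steps of two public data sets, computed anew, that share its pattern of bonds formed, broken and changed in order between the same elements.

Answer: C6 is a ring carbon of a four-membered ring, and it carries a methyl group and the side-chain carbon C8. C8 bears one hydrogen and is joined by a double bond to N3, which bears one hydrogen and no other group. C4, the second reacting atom of the ring, is bonded to C6, bears one hydrogen and is joined by a double bond to the unlabelled ring nitrogen. That nitrogen is bonded to a ring carbon with two methyl groups, and this carbon closes the ring at C6. The reactant is therefore a four-membered ring with one nitrogen and one ring double bond, with an imine side chain on the quaternary carbon C6. In the reactant N3 and C4 are linked only through C8 and C6.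

In this step N3-C4 forms and C6-C4 breaks, so the four-membered ring opens at C6 and C4 becomes bonded to N3. C6-C8 rises to a double bond, and N3-C8 drops to a single bond. No hydrogen changes its atom. At the saddle point N3, C4, C6 and C8 form a ring of four atoms.

New in the product is a six-membered ring with two nitrogens, in which N3 bears its hydrogen between C4 and C8, and C6 bears its methyl group as a doubly bonded ring carbon.

Geometries from B3LYP-D3(BJ)/def2-SVP; on them electronic energies in the gas phase, barriers from the minimum at the reactant end of the path. This step's barrier reads 60.1 kcal/mol at B3LYP/def2-SVP and 59.6 kcal/mol at B3LYP-D3(BJ)/def2-SVP, a move by -0.5 kcal/mol. Eight of ten of the 282 steps of its class computed alike show a move between -0.8 kcal/mol and +0.5 kcal/mol, with a median of -0.1 kcal/mol: this step lies inside that span. The class's median move, -0.1 kcal/mol, is small: what counts on a next step of this class computed alike is the allowance: the barrier at B3LYP/def2-SVP with the median added came within 0.7 kcal/mol of the barrier at B3LYP-D3(BJ)/def2-SVP in eight of ten or more of these steps. On this step itself 60.1 kcal/mol with the median added gives 60.0 kcal/mol, 0.4 kcal/mol from the 59.6 kcal/mol at B3LYP-D3(BJ)/def2-SVP: within that allowance; with nothing added the two barriers lie 0.5 kcal/mol apart; this step is itself among the 282 steps counted.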